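The question is how high the barrier of the step `CN(C)C(=O)[C@@:7](C)([CH3:5])[O:4][CH:9]=[O:1]>>CN(C)C(=O)[C:7](C)=[CH2:5].[O:4]=[CH:9][OH:1]` lies and what its transition state looks like.

The forecaster could see the structures, the bonds that change, the level and the medium, and it could see no number of the calculation. The step drawn here, read from left to right, is an ester pyrolysis (syn elimination of an acid from a carboxylic or carbonic ester). C7 carries the dimethylamide group, a methyl group, the methyl carbon C5 and the ester oxygen O4. O4 is joined to C9, and C9 bears the carbonyl oxygen O1. Three bonds change as drawn: H5-O1 forms, while H5-C5 and C7-O4 break. C5-C7 rises to a double bond, O4-C9 rises to a double bond, and C9-O1 drops to a single bond. H5, C5, C7, O4, C9 and O1 make up the ring of six atoms in the transition state.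

The forecaster reasoned that C7, as a tertiary carbon, could bear partial positive character as C7-O4 lengthened. It thought that the amide carbonyl would conjugate with the developing double bond and would lower the barrier. The forecaster expected C7-O4 to be stretched by the time H5 was halfway across. It reasoned that H5 would stand roughly midway between C5 and O1, with H5-C5 slightly longer than H5-O1. The forecaster judged the transition state central overall, since both bonds to H5 would be partial and C7-O4 would be extended yet unbroken.

How high is the climb in the calculation? The level is ωB97M-V/def2-TZVP//B3LYP-D3(BJ)/def2-SVP in the gas phase and the energies are given in electronic energy, unless something else is named; a barrier is counted from the reactant at its lowest located minimum. On the geometries optimised at B3LYP-D3(BJ)/def2-SVP, the saddle point's and those of the minima on both sides, the barrier in electronic energy above the reactant at its lowest located minimum in the gas phase comes to 40.8 kcal/mol at B3LYP-D3(BJ)/def2-SVP, 52.1 kcal/mol at M06-2X/6-31G(d), 43.5 kcal/mol at PBE0-D3(BJ)/def2-SVP, 46.4 kcal/mol at ωB97X-D/def2-SVP and 46.3 kcal/mol at ωB97M-V/def2-TZVP. The blind forecast of 42.0 kcal/mol for the barrier in electronic energy above the reactant at its lowest located minimum at ωB97M-V/def2-TZVP//B3LYP-D3(BJ)/def2-SVP in the gas phase was 4.3 kcal/mol too low.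

For the whole step, the calculation has a reaction energy in electronic energy between the separate, relaxed molecules of the two sides at ωB97M-V/def2-TZVP//B3LYP-D3(BJ)/def2-SVP in the gas phase that comes to 16.8 kcal/mol. On the medium, going from the gas phase to the SMD (solvation model based on density) continuum model of acetonitrile at B3LYP-D3(BJ)/def2-SVP, in electronic energy, moves the barrier, counted from the reactant at its lowest located minimum, by 0.7 kcal/mol, which counts as about the same. For the other solvent, going from the gas phase to the SMD (solvation model based on density) continuum model of toluene at B3LYP-D3(BJ)/def2-SVP, in electronic energy, moves the barrier, counted from the reactant at its lowest located minimum, by 0.3 kcal/mol, which counts as about the same.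

Next come the bonds to H5. The bond that breaks starts from H5-C5 at 1.10 Å at the reactant end of the path. The optimised structure then has H5-C5 at 1.27 Å at the transition state. The forecast of 1.34 Å for H5-C5 was 0.07 Å too long, which counts as a hit.

The forming bond has its target in H5-O1 at 0.98 Å at the product end of the path. The saddle point's geometry shows H5-O1 at 1.38 Å at the transition state. The forecast of 1.28 Å for H5-O1 was 0.10 Å too short, which counts as a hit. The guess that H5-C5 would be slightly longer than H5-O1 does not hold, however: H5-C5 is the shorter of the two at the transition state.

The remaining bond that breaks runs from C7-O4 at 1.47 Å at the reactant end of the path to C7-O4 at 2.19 Å at the transition state.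

What remains is the look of the transition state as a whole. Here the charges are IAO charges and the bond orders are of Wiberg's kind, in the IAO basis, at B3LYP-D3(BJ)/def2-SVP. The bond order of H5-C5 at the transition state, 0.52, is larger than that of C7-O4, 0.23. Along the path the bonds change in one stage. C7-O4 has made 73% of its change in bond order at the transition state, H5-C5 has made 46% of its change in bond order, and H5-O1 has made 39% of its change in bond order. The three forming and breaking bonds have made 53% of their change in bond order on average. The blind forecast that the transition state would be central holds: the saddle point is central.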